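Look at what sits at the reacting atoms in `c1ccc([N-:3][N+:6]#[CH:7])cc1.COC(=O)OC[C:4]#[CH:2]>>COC(=O)OC[c:4]1[cH:7][n:6][n:3](-c2ccccc2)[cH:2]1`: a phenyl group on N3, a single hydrogen on C7, a single hydrogen on C2, and on C4 a methylene group that ties the alkyne to a methyl carbonate through oxygen. As drawn, from left to right, this step is a 1,3-dipolar cycloaddition of a nitrile imine to an alkyne. The left-hand reactant is a three-atom chain with the phenyl group at one end. N3 carries the formal negative charge and is singly bonded to N6; N6 carries the formal positive charge and is triple-bonded to C7. The second reactant, `[CH:2]#[C:4]COC(=O)OC`, is a terminal alkyne: C2 is the open end of the triple bond to C4, and the carbonate lies one methylene away from C4. The product, `COC(=O)OC[c:4]1[cH:7][n:6][n:3](-c2ccccc2)[cH:2]1`, is a single molecule, a pyrazole with the phenyl group on nitrogen and the carbonate arm on carbon. Two new bonds make it: C7-C4 forms between the carbon of the chain and the alkyne carbon that bears the methylene, and N3-C2 forms between the phenyl-bearing nitrogen and the alkyne carbon that bears hydrogen. As drawn, no bond breaks and no atom leaves its partner. The new ring has five atoms, three carbons and two nitrogens, in the order N3, N6, C7, C4, C2. The product drawing shows C7-N6 and C4-C2 as ring bonds, where the reactants draw triple bonds, and it carries no formal charges. Electronic energies in the gas phase are used throughout; reaction energies are differences between the separate, relaxed molecules of the two sides; the geometries come from B3LYP-D3(BJ)/def2-SVP and stay the same at both levels. This step's reaction energy reads -105.4 kcal/mol at B3LYP/def2-SVP and -112.1 kcal/mol at B3LYP-D3(BJ)/def2-SVP: a shift of -6.7 kcal/mol. Among the 384 steps counted for this class, the median shift is -7.7 kcal/mol and eight of ten fall between -9.7 kcal/mol and -5.3 kcal/mol; this step, one of those counted, lies inside that span. On a further step of the class, take 7.7 kcal/mol off the value at B3LYP/def2-SVP, and the result estimates that step's reaction energy at B3LYP-D3(BJ)/def2-SVP, allowing 2.4 kcal/mol (how far that span reaches from its median); it is the shift's spread that the margin measures: how near either level comes to the true value is another matter. Applied to this step, the rule turns -105.4 kcal/mol into -113.1 kcal/mol (less 7.7 kcal/mol); at B3LYP-D3(BJ)/def2-SVP the calculation gives -112.1 kcal/mol; the difference, 1.0 kcal/mol, is inside the margin.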